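`CCC[C:8]#[N+:2][S-:4].CS[C:1](C)=[CH2:9]`

Two bonds have to be made in this reaction, C8-C1 and S4-C9: `CCC[C:8]#[N+:2][S-:4].CS[C:1](C)=[CH2:9]>>CCC[C:8]1=[N:2][S:4][CH2:9][C@@:1]1(C)SC`. Read the left side atom by atom. In `CCC[C:8]#[N+:2][S-:4]` a propyl chain ends at C8, C8 is drawn with a triple bond to N2, and N2 is joined to S4. N2 carries the formal plus charge and S4 the formal minus charge, and the two ends of this chain of three atoms are C8 and S4. The partner `[CH2:9]=[C:1](C)SC` has a carbon-carbon double bond, C1-C9. C9 is a plain methylene end, and C1 carries a methyl group and a methylsulfanyl group. Each end of the three-atom chain goes to one end of that double bond: C8 to C1, S4 to C9. The step drawn here, read from left to right, is a 1,3-dipolar cycloaddition of a nitrile sulfide to an alkene.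

The product `CCC[C:8]1=[N:2][S:4][CH2:9][C@@:1]1(C)SC` holds a five-membered ring. Going round it, one meets C8, N2, S4, C9 and C1. From left to right, C1-C9 drops to a single bond, and C8-N2, drawn triple on the left, is drawn double on the right. The propyl chain stays on C8, and the methyl and methylsulfanyl groups stay on C1.

Now for the path itself. Bond orders are Wiberg bond orders in the IAO basis and charges are IAO charges. What follows is electronic energy at B3LYP-D3(BJ)/def2-SVP in the gas phase wherever nothing else is named, with each barrier counted from the complex of the two partners.

The pairs to watch on the climb are C8 with C1 and S4 with C9. 27% into the stretch of the path in which the bonds change, the electronic energy at B3LYP-D3(BJ)/def2-SVP in the gas phase stands at 14.4 kcal/mol above the complex of the two partners; C8-C1 is 2.46 Å long (bond order 0.14), S4-C9 is 2.74 Å long (0.18). Where does the transition state lie? The transition state comes at 40% of the stretch of the path in which the bonds change. And how high is that point? The calculation puts the climb at a barrier in electronic energy above the complex of the two partners at B3LYP-D3(BJ)/def2-SVP in the gas phase that comes to 16.0 kcal/mol. Beside it stands a barrier in electronic energy above the complex of the two partners at ωB97M-V/def2-TZVP//B3LYP-D3(BJ)/def2-SVP in the gas phase that comes to 18.6 kcal/mol. How far have the bond changes come at that point? Judged by how far the bond changes have come, the transition state is early. Along the path the bonds change in one stage.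

Beyond the transition state, the atoms to read are again C8 with C1 and S4 with C9. 74% into the stretch of the path in which the bonds change, the electronic energy at B3LYP-D3(BJ)/def2-SVP in the gas phase stands at 0.0 kcal/mol above the complex of the two partners; C8-C1 is 1.81 Å long (bond order 0.77), S4-C9 is 2.34 Å long (0.75). At 74% of that stretch the path is not yet at its end: the energy there lies 30.6 kcal/mol above the minimum at the product end of the path. The calculation gives a reaction energy in electronic energy between the minima at the two ends of the path at B3LYP-D3(BJ)/def2-SVP in the gas phase that comes to -30.6 kcal/mol. This step's reaction energy is better taken from ωB97M-V/def2-TZVP, which on the same geometries gives -39.5 kcal/mol.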